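Student: How high is the barrier when the formyl group of `C/[CH:5]=[CH:7]\[C:2](N)(O)[CH:6]=O` moves along the chain, and what does the transition state look like?

Tutor: Let us begin where a forecaster who saw only the structures began. The forecaster pictured an acyl group shifting from one end of a three-carbon allyl frame to the other end. It reasoned that such a shift of a carbon group is disfavoured by its orbitals, so the climb should be costly even for an event inside one molecule. The forecaster thought that the amino and hydroxyl groups on C2 would feed electron density into that carbon, so the bond to the formyl carbon should be weak from the start. It reasoned that the formyl group could take up electron density while it travels, and it expected this pairing to ease the migration. The forecaster argued that both partial bonds would be stretched to a like extent, so it guessed a central transition state. It expected the forming bond to be the longer of the two.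

Now read the structures yourself. The labelled reaction is `C/[CH:5]=[CH:7]\[C:2](N)(O)[CH:6]=O>>C[CH:5]([CH:6]=O)/[CH:7]=[C:2](\N)O`. In the reactant, C2 carries the amino group, the hydroxyl group and the formyl carbon C6, and it is joined to C7. C7 is doubly bonded to C5, which bears the methyl group. In the product `C[CH:5]([CH:6]=O)/[CH:7]=[C:2](\N)O` the formyl carbon sits on C5. The bond C2-C6 breaks and the bond C6-C5 forms. The bond C2-C7 rises to a double bond, and the bond C7-C5 drops to a single bond. The four reacting atoms C2, C7, C5 and C6 make up a ring at the transition state.

Geometry comes next. In the reactant the calculation gives a C2-C6 distance of 1.54 Å at the reactant end of the path. At the saddle point it finds lengths of 2.32 Å for C6-C5 and 2.12 Å for C2-C6 at the transition state. The finished bond shows a C6-C5 distance of 1.51 Å at the product end of the path.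

To ask how far each bond has changed we need a convention: the bond orders are of Wiberg's kind, in the IAO basis and the charges are IAO charges, at B3LYP-D3(BJ)/def2-SVP. For the two partial bonds the calculation gives a C6-C5 bond order of 0.32 at the transition state and a C2-C6 bond order of 0.31. In terms of progress, on average the two forming and breaking bonds stand at 50% of their change in bond order. As for the sequence, along the path C2-C6 changes before C6-C5, and along the path the bonds change in one stage.

Then the energy, again with a convention: barriers are counted from the minimum at the reactant end of the path; unless something else is named they are given in electronic energy, in the gas phase, at ωB97M-V/def2-TZVP//B3LYP-D3(BJ)/def2-SVP. The calculation gives a barrier of 60.4 kcal/mol in electronic energy above the minimum at the reactant end of the path at ωB97M-V/def2-TZVP//B3LYP-D3(BJ)/def2-SVP in the gas phase. For the whole step it gives a reaction energy of -7.6 kcal/mol in electronic energy between the minima at the two ends of the path at ωB97M-V/def2-TZVP//B3LYP-D3(BJ)/def2-SVP in the gas phase.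

Now the verdicts, one item at a time. On the forming bond: the blind forecast of 2.30 Å for C6-C5 at the transition state came out 0.02 Å too short, which counts as a hit. On the breaking bond: the forecast of 2.10 Å for C2-C6 came out 0.02 Å too short, which counts as a hit. On the position of the saddle point: the blind forecast that the transition state would be central holds: this is a central transition state. On the barrier: the blind forecast of 38.0 kcal/mol for the barrier in electronic energy above the minimum at the reactant end of the path at ωB97M-V/def2-TZVP//B3LYP-D3(BJ)/def2-SVP in the gas phase came out 22.4 kcal/mol too low.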